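The forecaster could see the structures, the bonds that change, the level and the medium; it could see no number of the calculation. The reaction as drawn is `n1c(CC)c(n[c:6](c1NC(CC)CC)[Cl:4])-c1ccc(cc1Cl)Cl.[NH2:2]CCC>>c1c(ccc(-c2n[c:6]([NH2+:2]CCC)c(NC(CC)CC)nc2CC)c1Cl)Cl.[Cl-:4]`.

What do the structures hold? The substrate is built on a six-membered ring with two ring nitrogens. That ring carries an ethyl group, a dichlorophenyl group and a secondary amino group. The amino group stands on the carbon next to C6, and C6 bears Cl4. The propylamine brings N2 as its amine nitrogen. The products are a cation with N2 bonded to C6 and a chloride ion. C6-N2 forms and C6-Cl4 breaks.

As drawn, the step is an attack of a neutral amine on a chlorine-bearing heteroaryl carbon.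

How high should the barrier be? The forecaster reasoned that the ring nitrogen next to C6 could take up negative charge. It judged that the neighbouring amino group would oppose that charge. It thought the dichlorophenyl group would offer limited help. The forecaster expected charge separation in the gas phase to be the largest cost of the step. It thought a hydrogen on N2 leaning toward Cl4 would bring the main relief.

What should the two changing bonds look like at the saddle point? The forecaster reasoned that the ring would be poor at holding charge. It expected the chloride to leave only once the new bond was substantially formed. C6-N2 should be only moderately longer than a finished bond, and C6-Cl4 should be clearly stretched.

Now to the calculation: the measure is gas-phase free energy (298 K, 1 atm, Grimme's treatment of low modes), from the partners' complex. A neural network potential named OrbMol v2 gave both geometries and energies.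

The calculation gives this step a 31.8 kcal/mol barrier. The blind forecast of 38.0 kcal/mol for the barrier ended up 6.2 kcal/mol too high. The reaction itself comes with a -11.3 kcal/mol reaction energy from start to end of the path, where the products remain together as an ion pair. The start is one located arrangement of the partners, in one conformer, which need not be the lowest.

How far have the two bonds changed at the transition state? The charges and the Wiberg bond orders were taken from GFN2-xTB. The saddle point carries a C6-N2 bond order of 0.51 in the transition state and a C6-Cl4 bond order of 0.70. What of the charge on the two partners? The propylamine has given up electron density at the saddle point, and the substrate has taken up electron density at the transition state.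

Now the lengths, with the bond to nitrogen. The product has C6-N2 at 1.46 Å at the path's product end. The saddle point has C6-N2 of length 1.77 Å in the transition state. The guess of 1.70 Å for C6-N2 was 0.07 Å too short.

Then the bond to chlorine. The reactant has C6-Cl4 measuring 1.75 Å at the path's reactant end. The saddle point has a C6-Cl4 separation of 1.95 Å at the transition state. The guess of 2.20 Å for C6-Cl4 came out 0.25 Å too long. The potential was built to copy ωB97M-V in def2-TZVPD. A correction fitted to DFT on related steps lowered the energy of the saddle point by three tenths of a kcal/mol.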